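`Fc1ccccc1/[N:3]=[CH:8]/[O:9][c:1]1ccccc1>>Fc1ccccc1[N:3]([CH:8]=[O:9])[c:1]1ccccc1`

`c1cc[c:1]([O:9]/[CH:8]=[N:3]/C2CCCC2)cc1>>c1cc[c:1]([N:3](C2CCCC2)[CH:8]=[O:9])cc1`

The pair shown is made of two reactions of a single class: each time, from left to right as drawn, a Chapman rearrangement.

The single change between the two structures is the group on N3: the 2-fluorophenyl member carries a benzene ring with a fluorine atom there, the cyclopentyl member a saturated five-membered carbon ring. On the left-hand side of each reaction stands one molecule, in which C8 bears a hydrogen, a double bond to N3 and a single bond to O9, and O9 is bonded to C1 of an unsubstituted phenyl ring. On the right-hand side stands one molecule as well, a formamide: N3 is bonded to C8, to C1 and to the varied group, and C8 bears a hydrogen and a double bond to O9.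

The bond changes are the same in both members. The right-hand side has a C1-N3 bond that the left-hand side lacks, and the C1-O9 bond of the left-hand side is gone. C8-N3 drops to a single bond, and O9-C8 rises to a double bond.

On each side the varied group is attached directly to N3, one of the atoms whose bonds change. Its attachment carbon is bonded to N3, which is next to C8 on both sides and next to C1 on the right-hand side. In the 2-fluorophenyl member the fluorine stands on the ring carbon adjacent to that attachment carbon.

The four reaction energies are electronic energies, computed for the gas phase; two reaction energies within 1.0 kcal/mol of each other are too close to call; otherwise the more negative one is named as the lower; both reaction energies are defined alike: the difference between the reactant and the product, each at its lowest located minimum, with the left-hand side subtracted; reactants and products keep the structures optimised at B3LYP-D3(BJ)/def2-SVP, at whichever level their energy is computed.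

Taken at B3LYP-D3(BJ)/def2-SVP, the reaction energy is -17.3 kcal/mol in the 2-fluorophenyl member's case and -19.8 kcal/mol in the cyclopentyl member's: a difference of 2.5 kcal/mol, and the cyclopentyl member lies lower.

The 2-fluorophenyl member has a reaction energy of -16.6 kcal/mol at ωB97M-V/def2-TZVP, the cyclopentyl member one of -19.2 kcal/mol: the cyclopentyl member is lower in reaction energy by 2.6 kcal/mol.

On paper, the cyclopentyl member's reaction forwards and the 2-fluorophenyl member's backwards add up to an exchange, whose energy is the cyclopentyl member's reaction energy less the 2-fluorophenyl member's.

The 2-fluorophenyl member's reaction energy shifts by +0.7 kcal/mol between B3LYP-D3(BJ)/def2-SVP and ωB97M-V/def2-TZVP; the cyclopentyl member's shifts by +0.6 kcal/mol; with its sign, the difference is -2.5 kcal/mol before and -2.6 kcal/mol after the change, 0.1 kcal/mol apart.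

For this class the count runs over 178 pairs, which draw on 132 reactions: a pair's difference changes by a median of 0.5 kcal/mol, against 1.3 kcal/mol for a reaction energy alone, both as sizes; in eight pairs out of ten the change is 0.9 kcal/mol or less; 67 pairs can be ranked at B3LYP-D3(BJ)/def2-SVP, and at ωB97M-V/def2-TZVP the ranking is unchanged in 48, reversed in none and lost, as too close, in 19; this pair is one of the pairs counted for the class.

For a pair of the class that was not counted, estimate the difference at ωB97M-V/def2-TZVP by the one at B3LYP-D3(BJ)/def2-SVP; eight times out of ten the two lie within 0.9 kcal/mol; the lower member stays the lower in 48 of 67 pairs that can be ranked; for a single reaction energy the median shift is 1.3 kcal/mol: at least twice a difference's 0.5 kcal/mol; the accuracy of either level is not what these counts test.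

Carried over unchanged, this pair's difference would be off by 0.1 kcal/mol, within the 0.9 kcal/mol allowed; and the cyclopentyl member keeps the lower reaction energy from B3LYP-D3(BJ)/def2-SVP to ωB97M-V/def2-TZVP.

How often such an estimate holds was counted on some computed cases of the class; for further cases it may hold less often.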